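`O=C[C:4]#[N+:1][S-:9].C[C:2]1=[CH:8]CCCC1=O`

The forecaster pictured S9 in `O=C[C:4]#[N+:1][S-:9].C[C:2]1=[CH:8]CCCC1=O>>C[C@@:2]12C(=O)CCC[C@@H:8]1[S:9][N:1]=[C:4]2C=O` as the soft, electron-rich end of the dipole. As drawn, from left to right, this step is a 1,3-dipolar cycloaddition of a nitrile sulfide to an alkene. Partner A is `O=C[C:4]#[N+:1][S-:9]`, which bears N1, C4 and S9, and partner B is `C[C:2]1=[CH:8]CCCC1=O`, which bears C2 and C8.

Start with what the drawing shows. In partner A, C4 bears a formyl group and is triply bonded to N1, which carries a formal plus charge. N1 is joined to S9, which carries a formal minus charge. In partner B, C2 bears the methyl group and is bonded to the ketone carbon of the ring, while C8 is the other alkene carbon and carries one hydrogen. Two bonds form, C4-C2 and S9-C8. C4-N1 drops to a double bond and C2-C8 drops to a single bond. The product has a five-membered ring holding sulfur and nitrogen, fused to the six-membered ketone ring.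

The forecaster reasoned that C8 was the electrophilic carbon, made so by conjugation with the ring carbonyl. It reasoned that electron flow from S9 into C8 should therefore make S9-C8 the more developed of the new bonds at the transition state. C4-C2 should be the less developed one, because C4 would have to approach a carbon already bearing a methyl group and a carbonyl. The forecaster expected a transition state with S9-C8 shorter than C4-C2.

The barrier was weighed next. The formyl group on C4 was thought to dampen the nucleophilic power of partner A. The forecaster expected the ring alkene to add resistance at C2. It argued that nitrile sulfides were reactive by nature, and that this should offset those costs.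

The forecaster pictured a central transition state, since the new bonds should be well on their way while the two partners should still be short of their final shapes.

Now to the calculation. For the energies, what follows is electronic energy with zero-point energy at ωB97M-V/def2-TZVP on geometries from B3LYP-D3(BJ)/def2-SVP in the gas phase wherever nothing else is named, with each barrier counted from the complex of the two partners. How high is the climb? With the saddle point and the minima on both sides kept as optimised at B3LYP-D3(BJ)/def2-SVP, the barrier in electronic energy with zero-point energy above the complex of the two partners in the gas phase comes to 12.5 kcal/mol at B3LYP-D3(BJ)/def2-SVP, 16.5 kcal/mol at B3LYP/6-31G(d), 12.3 kcal/mol at B3LYP-D3(BJ)/6-31G(d), 16.6 kcal/mol at ωB97X-D/def2-TZVP and 14.5 kcal/mol at ωB97M-V/def2-TZVP. The blind forecast of 17.0 kcal/mol for the barrier in electronic energy with zero-point energy above the complex of the two partners at ωB97M-V/def2-TZVP//B3LYP-D3(BJ)/def2-SVP in the gas phase was 2.5 kcal/mol too high.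

Beyond the saddle point the path runs on to the product, and the whole step has a reaction energy in electronic energy with zero-point energy between the minima at the two ends of the path at ωB97M-V/def2-TZVP//B3LYP-D3(BJ)/def2-SVP in the gas phase that comes to -36.3 kcal/mol.

Where does the energy of the climb go? The electronic distortion energy of partner A at B3LYP-D3(BJ)/def2-SVP in the gas phase, 16.7 kcal/mol, is larger than that of partner B, 7.8 kcal/mol. Against those costs stands an electronic interaction energy of -23.0 kcal/mol between the two distorted partners at the transition state at B3LYP-D3(BJ)/def2-SVP in the gas phase. The frontier orbitals of the separate partners come next: the gap from the HOMO of partner B to the LUMO of partner A at B3LYP-D3(BJ)/def2-SVP, 3.5 eV, is smaller than the gap from the HOMO of partner A to the LUMO of partner B at B3LYP-D3(BJ)/def2-SVP, 5.4 eV.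

How far apart are the reacting atoms at the top of the climb? On the carbon side, the optimised saddle point has C4-C2 at 2.25 Å at the transition state, with C4-C2 at 1.54 Å at the product end of the path beside it. The blind forecast of 2.45 Å for C4-C2 at the transition state was 0.20 Å too long. On the sulfur side, the same structure has S9-C8 at 2.63 Å, with S9-C8 at 1.87 Å at the product end of the path beside it. The blind forecast of 2.35 Å for S9-C8 at the transition state was 0.28 Å too short.

Bond orders give a second reading of the same structure, and the bond orders are of Wiberg's kind, in the IAO basis and the charges are IAO charges, at B3LYP-D3(BJ)/def2-SVP. In the calculation, the bond order of C4-C2 at the transition state, 0.27, and that of S9-C8, 0.31, are about the same. Among the bonds that the partners brought with them, the saddle point carries a C4-N1 bond order of 2.10 at the transition state and a C2-C8 bond order of 1.48. Along the path the bonds change in one stage. C4-C2 has covered 29% of the way to its product bond order at the transition state, and S9-C8 has covered 32% of the way to its product bond order. The two forming bonds have made 31% of their change in bond order on average. As to the look of the saddle point, the blind forecast that the transition state would be central does not hold: this is an early transition state.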